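As drawn, the reactant `[H]/[N:5]=[C:9](/[O:6]C)[C:4](C)=[C:3]=[NH:8]` carries three groups on the central carbon C4: a methyl group, the imino carbon C9 and the cumulated carbon C3. C9 bears the methoxy oxygen O6 and the imine nitrogen N5. C3 is doubly bonded both to C4 and to the terminal nitrogen N8, and it has no oxygen on it. In the product `[H]/[N:8]=[C:3](\[O:6]C)[C:4](C)=[C:9]=[NH:5]` the two ends have exchanged their roles. O6 now sits on C3, which has become the imino carbon, and C9 is the cumulated carbon between C4 and N5. With labels the step is `[H]/[N:5]=[C:9](/[O:6]C)[C:4](C)=[C:3]=[NH:8]>>[H]/[N:8]=[C:3](\[O:6]C)[C:4](C)=[C:9]=[NH:5]`. One bond, O6-C3, forms, and one bond, C9-O6, breaks. At the transition state the reacting atoms O6, C9, C4 and C3 make up a ring of four atoms.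

The forecaster reasoned that reactant and product are the same kind of molecule, apart from the end that carries the methoxy group and the configuration at the imine hydrogen. From this equivalence of the two ends it expected a bridged arrangement in which O6 would be shared between C9 and C3. The forecaster argued that neither carbon-oxygen bond should change ahead of the other, so that the two would change together. It expected the transition state to be central between the two ends of the path. The path should run in one stage, with no intermediate. On the barrier, the forecaster thought that a four-membered ring around a migrating oxygen would be costly, and it reasoned that delocalisation over C9, C4 and C3 and the flanking nitrogens would soften that cost.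

Two conventions are needed for following the path. On the energies, what follows is electronic energy at B3LYP-D3(BJ)/def2-SVP in the gas phase wherever nothing else is named, with each barrier counted from the minimum at the reactant end of the path. On the electronic descriptors, the charges are IAO charges and the bond orders are of Wiberg's kind, in the IAO basis.

The place to look at on the way from the reactant end is the top of the profile, where O6 stands between its old and its new carbon. There, 58% into the stretch of the path in which the bonds change, the electronic energy at B3LYP-D3(BJ)/def2-SVP in the gas phase stands at 39.3 kcal/mol above the minimum at the reactant end of the path; O6-C3 is 1.56 Å long (bond order 0.70), C9-O6 is 1.70 Å long (0.53). This point is the saddle point itself: the transition state lies at 58% of the stretch of the path in which the bonds change. The climb accordingly comes out as a 39.3 kcal/mol barrier in electronic energy above the minimum at the reactant end of the path at B3LYP-D3(BJ)/def2-SVP in the gas phase. A single-point evaluation on the same geometries returns a 40.1 kcal/mol barrier in electronic energy above the minimum at the reactant end of the path at ωB97M-V/def2-TZVP//B3LYP-D3(BJ)/def2-SVP in the gas phase. Regarding the height, the blind forecast of 34.0 kcal/mol for the barrier in electronic energy above the minimum at the reactant end of the path at B3LYP-D3(BJ)/def2-SVP in the gas phase was 5.3 kcal/mol too low.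

What remains to be inspected is the product end of the stretch, and in particular what is left of the contact between O6 and C9 once the methoxy group has settled on C3. The computed path shows that 99% into the stretch of the path in which the bonds change, the electronic energy at B3LYP-D3(BJ)/def2-SVP in the gas phase stands at 15.1 kcal/mol above the minimum at the reactant end of the path; O6-C3 is 1.39 Å long (bond order 0.95), C9-O6 is 2.33 Å long (0.03).

Three questions about the course of the migration are still open. On the location of the saddle point, the blind forecast that the transition state would be central holds: judged by how far the bond changes have come, the transition state is central. The forecast that the path would run in one stage holds: along the path the bonds change in one stage. As for the sequence of the two carbon-oxygen bonds, the forecast that the two bonds would change together along the path is one that the numbers lean against: the bond orders at the transition state put the forming of O6-C3 ahead of the breaking of C9-O6, though the lead is not wide enough on every measure for a firm call.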